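How high is the barrier to this turn? I start with the drawing.

`s1c(NC(NCC)=O)c(C(OCC)=O)c2c1[CH2:1][N:2]([C:3](=[O:4])[CH3:6])[CH2:5]C2`

I see a thiophene sharing an edge with a ring of six members. The thiophene carries an ethyl ester and a urea arm. The ring nitrogen N2 holds the ring carbons C1 and C5, and it also holds an acetyl group. That group is C3 with its oxygen O4 and its methyl carbon C6. C1 sits directly on the thiophene, while C5 is a plain methylene. The moving part is C3-N2.

The motion is a turn around the carbon-nitrogen bond of a tertiary amide.

I want to be clear about my source.

Both geometries and energies rest on the neural network potential OrbMol v2.

The forecaster had only the drawing and the motion. It thought the nitrogen lone pair fed the carbonyl and held N2, C3, O4 and C6 in a common plane, and that turning the acetyl group out of that plane cost the barrier through lost resonance. It reasoned that the ring held C1 and C5 at a fixed angle, that neither pressed hard on the methyl group, and that the rotamers were therefore close in energy. It judged that C1 withdrew a little electron density through the aromatic ring, which weakened the nitrogen donation slightly, and it gave the distant urea and ester groups little weight. It thought the gas phase offered nothing to stabilise the charge-separated ground state, and that the methyl group pressing on a ring methylene trimmed the barrier further. At the transition state it pictured N2 going pyramidal with its lone pair in the carbonyl plane, leaving the axis almost a single bond.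

Now I turn to the calculation.

Gas-phase electronic energy is meant, counted from the starting form.

I read a barrier of 17.4 kcal/mol.

One initial conformer underlies the barrier.

The guess of 17.0 kcal/mol for the barrier was 0.4 kcal/mol too low. The end minus the start is -0.2 kcal/mol, too little to call one the lower.

The potential was trained to match ωB97M-V/def2-TZVPD.

I check the bond lengths next. C3-N2 passes from 1.36 Å in the first minimum to 1.44 Å in the transition structure and to 1.36 Å in the second minimum. On the axis at the saddle point the forecaster gave 1.45 Å, which is 0.01 Å too long. C3-O4 goes from 1.22 Å in the first minimum to 1.20 Å at the saddle and to 1.22 Å in the second minimum. C3-C6 stands at 1.50 Å at the transition state, against 1.51 Å in the first minimum and 1.51 Å in the second minimum. At the transition state the angle sum at N2 comes to about 335°; it is 360° in the first minimum and 360° in the second minimum.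

Next I trace the turn itself. The torsion angle O4-C3-N2-C1 is about 0° in the first minimum, -65° at the saddle and about 180° in the second minimum. In the first minimum the torsion O4-C3-N2-C5 is about -175°, at the transition state 62°, in the second minimum about 0°. At the saddle point both groups on N2 lean toward O4, one on each face of the carbonyl plane. C1 and C5 trade places: C1 is on the side of O4 in the first minimum, C5 in the second minimum.

That finishes my walk along this path.

Just one of the two paths over the top was followed.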